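Let us begin at the board with what sits where, and draw the methyl member in full: `C[N-:1][N+:9]#[C:6]c1ccccc1.C[C:8]#[CH:3]>>C[n:1]1[n:9][c:6](-c2ccccc2)[cH:3][c:8]1C`. One partner is the nitrile imine `C[N-:1][N+:9]#[C:6]c1ccccc1`, and it stays the same in all five members. Its chain runs N1, N9, C6. N1 carries a methyl group and the formal negative charge, N9 in the middle carries the formal positive charge, and C6 carries a phenyl ring. The other partner, `[CH:3]#[C:8]C`, is a terminal alkyne: C3 carries its hydrogen and C8 carries the methyl group.

Two bonds form, C6-C3 and N1-C8, and they close the ring of the product `C[c:8]1[cH:3][c:6](-c2ccccc2)[n:9][n:1]1C`. That drawn ring has five atoms: N1, N9, C6, C3 and C8. In it C8 sits between N1 and C3, and C3 sits between C8 and C6.

Only one position changes from member to member, and that is the group on C8. The change therefore sits directly on a reacting atom, while C3 keeps its hydrogen throughout. We write the other four alkynes beside the first: `[CH:3]#[C:8]Cl` for the chloro member, `[CH:3]#[C:8]OC` for the methoxy member, `[CH:3]#[C:8]SC` for the methylthio member and `[CH:3]#[C:8]CO` for the hydroxymethyl member. Now we sort them by the atom bonded to C8. The methyl and hydroxymethyl members put a carbon there, and in the hydroxymethyl member an oxygen is bonded to that carbon. The chloro, methoxy and methylthio members put chlorine, oxygen and sulfur there.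

What would one guess from these drawings alone? The forecaster reasoned that the barrier would fall as C3 became electron-rich and C8 electron-poor. The forecaster expected that chlorine would do this well, by inductive withdrawal and by lowering the empty orbital of the alkyne. It reasoned that the chloro member would have the lowest barrier. The forecaster thought that methylthio and methoxy would come next, since both should polarize the triple bond strongly toward C3. Sulfur was thought to be the weaker donor and the more polarizable atom, and the methylthio member should sit just below the methoxy member. The forecaster expected that the two groups bonded through carbon would polarize the alkyne only weakly. The forecaster argued that the oxygen of hydroxymethyl would withdraw mildly, and that this member would land below methyl. Plain methyl should donate weakly, and it should give the highest barrier of the five.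

Before any energy enters we fix our terms: unless the sentence names something else, read every energy as electronic energy at ωB97M-V/def2-TZVP on geometries from B3LYP-D3(BJ)/def2-SVP in the gas phase and every barrier as measured from the complex of the two partners. Now the barriers go up on the board. The blind forecast that the barriers would rise in the order the chloro member, the methylthio member, the methoxy member, the hydroxymethyl member and the methyl member does not hold: in rising order of the barrier in electronic energy above the complex of the two partners at ωB97M-V/def2-TZVP//B3LYP-D3(BJ)/def2-SVP in the gas phase: the methylthio member, 9.5 kcal/mol; the chloro member, 10.9 kcal/mol; the hydroxymethyl member, 13.5 kcal/mol, and the methoxy member, 13.5 kcal/mol, and the methyl member, 13.5 kcal/mol, about the same. The spread across the five comes to a range of 4.0 kcal/mol between the lowest and the highest value of the barrier in electronic energy above the complex of the two partners at ωB97M-V/def2-TZVP//B3LYP-D3(BJ)/def2-SVP in the gas phase in the series. The companion figure for the same five is a range of 4.6 kcal/mol between the lowest and the highest value of the barrier in electronic energy above the complex of the two partners at B3LYP-D3(BJ)/def2-SVP in the gas phase in the series.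

What else changes from member to member? We take one quantity at a time, and we begin with the energy between the two ends of the path. In the calculation, in rising order of the reaction energy in electronic energy between the minima at the two ends of the path at ωB97M-V/def2-TZVP//B3LYP-D3(BJ)/def2-SVP in the gas phase: the methoxy member, -117.5 kcal/mol; the chloro member, -116.4 kcal/mol; the methylthio member, -110.6 kcal/mol; the methyl member, -108.9 kcal/mol; the hydroxymethyl member, -106.4 kcal/mol. Does the reaction energy go along with the barrier here? Among the five members, in four of the seven pairs that differ in both, the lower barrier in electronic energy above the complex of the two partners at ωB97M-V/def2-TZVP//B3LYP-D3(BJ)/def2-SVP in the gas phase goes with the lower reaction energy between the minima at the two ends of the path, in the other three with the higher: the two do not go one way together.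

Now we move our chalk to the transition state. The computed structures have a C6-C3 distance of 2.31 Å at the transition state of the methyl member, a C6-C3 distance of 2.40 Å at the transition state of the chloro member and a C6-C3 distance of 2.33 Å at the transition state of the methoxy member. Beside these we write a C6-C3 distance of 2.29 Å at the transition state of the methylthio member and a C6-C3 distance of 2.24 Å at the transition state of the hydroxymethyl member. And the distance at the transition state: does it go along with the barrier? Among the five members, in four of the six pairs that differ in both, the lower barrier in electronic energy above the complex of the two partners at ωB97M-V/def2-TZVP//B3LYP-D3(BJ)/def2-SVP in the gas phase goes with the longer C6-C3 distance at the transition state, in the other two with the shorter: the two do not go one way together; in one further pair the barrier differs though that distance does not.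

Next come the forming bonds themselves, and we need a term for that. By bond order is meant the Wiberg bond order in the IAO basis, at B3LYP-D3(BJ)/def2-SVP. The transition state is early in all five members. We take the chloro member on its own for a moment. There C6-C3 stands at 15% of its change in bond order at the transition state of the chloro member, and N1-C8 stands at 13% of its change in bond order. C6-C3 and N1-C8 are about equally far along at the transition state of the chloro member.

For the other four we keep to one figure each. On average the two forming bonds stand at 15% of their change in bond order at the transition state of the methyl member, and on average the two forming bonds stand at 14% of their change in bond order at the transition state of the methoxy member. On average the two forming bonds stand at 15% of their change in bond order at the transition state of the methylthio member, and on average the two forming bonds stand at 16% of their change in bond order at the transition state of the hydroxymethyl member.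

How evenly do the two bonds change in each member? We write down a synchronicity of 0.95 at the transition state of the chloro member, a synchronicity of 0.86 at the transition state of the methyl member and a synchronicity of 0.84 at the transition state of the methoxy member. Beside them go a synchronicity of 0.81 at the transition state of the methylthio member and a synchronicity of 0.79 at the transition state of the hydroxymethyl member.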